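`[N-:4]=[N+:1]=[O:3].C/[CH:9]=[CH:8]\CC#N>>C[C@H:9]1[O:3][N:1]=[N:4][C@H:8]1CC#N`

`[N-:4]=[N+:1]=[O:3].CCC/[CH:8]=[CH:9]\C>>CCC[C@H:8]1[N:4]=[N:1][O:3][C@H:9]1C`

The pair shown is made of two reactions of a single class: each time, from left to right as drawn, a 1,3-dipolar cycloaddition of nitrous oxide to an alkene.

The single change between the two reactions is the group on C8: a cyanomethyl group in the cyanomethyl member, a propyl group in the propyl member. On the left-hand side of each reaction stand two separate molecules: nitrous oxide, with the chain N4, N1, O3, and an alkene with the double bond C9-C8. On the right-hand side of each stands one molecule, a five-membered ring of O3, N1, N4, C8 and C9. This ring has two bonds that the left-hand side lacks: O3-C9 and N4-C8 form. O3-N1 drops to a single bond, and C9-C8 drops to a single bond. The changed group sits directly on C8, an atom whose bonds change: on the left-hand side on an alkene carbon, on the right-hand side on a ring carbon bonded to N4. In the cyanomethyl member, the cyano group stands one carbon further off from C8.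

Structures are not part of the comparison: reactants and products are those optimised at B3LYP-D3(BJ)/def2-SVP for both levels; only the level changes; the reaction energies stay electronic and in the gas phase; either member's reaction energy is a difference between the separate, relaxed molecules of the two sides: right-hand side less left-hand side; lower means further towards the negative; at 1.0 kcal/mol or less apart, two reaction energies are too close to call. At B3LYP/def2-SVP the cyanomethyl member shows a reaction energy of -3.5 kcal/mol, the propyl member one of -5.3 kcal/mol, so that the propyl member lies 1.8 kcal/mol lower. The cyanomethyl member has a reaction energy of -8.6 kcal/mol at B3LYP-D3(BJ)/def2-SVP, the propyl member one of -9.3 kcal/mol; neither is named as the lower, since 0.7 kcal/mol is too close to call. Run the propyl member's reaction forwards and the cyanomethyl member's backwards, on paper: the energy of that exchange is the propyl member's reaction energy less the cyanomethyl member's. As the level changes, the cyanomethyl member's reaction energy shifts by -5.1 kcal/mol, the propyl member's by -4.0 kcal/mol; the difference between the two changes by 1.1 kcal/mol, from -1.8 kcal/mol to -0.7 kcal/mol. From 216 reactions of this class 245 pairs were formed and counted: a reaction energy shifts by 4.9 kcal/mol in the median, a difference by 0.5 kcal/mol (sizes only); eight in ten differences change by 0.9 kcal/mol at most; a lower member can be named at B3LYP/def2-SVP in 181 pairs: at B3LYP-D3(BJ)/def2-SVP the same member is lower in 165, the other in none, and the call is too close in 16; the pairs counted for the class include this pair. If a pair is a new one of this class, carry the difference at B3LYP/def2-SVP over unchanged; eight times out of ten the difference at B3LYP-D3(BJ)/def2-SVP lies within 0.9 kcal/mol of that; the ranking is kept in 165 of 181 ranked pairs; a difference changes by 0.5 kcal/mol in the median, a reaction energy on its own shifts by 4.9 kcal/mol: at least twice as much; agreement between the two settings is counted; the accuracy of either level is a separate matter. For this pair the rule is off by 1.1 kcal/mol, a miss outside the 0.9 kcal/mol that covers eight pairs in ten; the ranking that can be given at B3LYP/def2-SVP, with the propyl member lower, is too close to call at B3LYP-D3(BJ)/def2-SVP.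

How often such an estimate holds was counted on some computed cases of the class; for further cases it may hold less often.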